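What has to happen to the bonds in `CC[C:2](C)=[N+:9]=[N-:3].COC[C:5]#[CH:7]>>CC[C@@:2]1(C)[N:9]=[N:3][CH:7]=[C:5]1COC`?

Two new bonds have to be made, C2-C5 and N3-C7. Two drawn bonds change as well: C2-N9 drops to a single bond and C5-C7 drops to a double bond. The step drawn here, read from left to right, is a 1,3-dipolar cycloaddition of a diazo compound to an alkyne.

Let us go through the two molecules, beginning with the diazo compound. Its carbon, C2, carries a methyl group and an ethyl group and bears no hydrogen. C2 is doubly bonded to the central nitrogen, N9, which carries the formal positive charge. N9 is joined in turn to the terminal nitrogen, N3, which carries the formal negative charge. The chain C2, N9, N3 is the part of this molecule that reacts, and its two ends, C2 and N3, are the atoms that take up new partners.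

The second molecule is a terminal alkyne. C5 and C7 are the two atoms of its triple bond. C7 carries a single hydrogen. C5 carries a methoxymethyl group, attached through its methylene carbon, with the ether oxygen one atom further out.

As drawn, the carbon end of the diazo compound pairs with the substituted alkyne carbon, and the nitrogen end pairs with the carbon that bears the hydrogen. What is new in `CC[C@@:2]1(C)[N:9]=[N:3][CH:7]=[C:5]1COC` is a five-membered ring of C2, N9, N3, C7 and C5, with the formal charges gone. C2 now bears four different substituents: the methyl group, the ethyl group, N9 and C5.

Barriers from the separated molecules, in electronic energy, in the gas phase, on geometries optimised at B3LYP-D3(BJ)/def2-SVP. The barrier of this step: 16.4 kcal/mol at B3LYP/def2-SVP; 8.0 kcal/mol at B3LYP-D3(BJ)/def2-SVP; the move, -8.4 kcal/mol. In its class, 226 steps computed alike, the same change comes to -7.9 kcal/mol in the median and to between -9.7 kcal/mol and -6.2 kcal/mol in eight of ten: this step lies inside that span. What to allow for on a next step of this class computed alike: 1.8 kcal/mol around the barrier at B3LYP/def2-SVP with the class's median added, as in eight of ten or more of these steps. Tried on this step: 8.5 kcal/mol expected, 8.0 kcal/mol found at B3LYP-D3(BJ)/def2-SVP: off by 0.5 kcal/mol, inside the allowance.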